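I read the bonds straight off the drawn step: `CC(=O)OC[Se:3]C.FC(F)(F)[C:9](=[O:5])[O:7][OH:4]>>CC(=O)OC[Se@@:3](C)=[O:4].FC(F)(F)[C:9]([OH:5])=[O:7]`. Se3-O4 forms and H4-O5 forms. O4-H4 breaks and O4-O7 breaks. O7-C9 rises to a double bond and C9-O5 drops to a single bond. O4 ends on Se3 and H4 ends on O5. The step drawn here, read from left to right, is an oxidation of a selenide to the selenoxide by a peracid.

One saddle point lies between these structures, yet I can quote its barrier in several ways. Which kind of energy do I take? From which zero do I count?

I fix my terms now. Energies are given in electronic energy at ωB97M-V/def2-TZVP//B3LYP-D3(BJ)/def2-SVP in the gas phase and a barrier is counted from the separated molecules, unless something else is named.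

I begin with the bare electronic energy, where the saddle point has a barrier that comes to 4.6 kcal/mol above the separated molecules, in electronic energy at ωB97M-V/def2-TZVP//B3LYP-D3(BJ)/def2-SVP in the gas phase. Next comes zero-point energy, and I write down a barrier that comes to 4.5 kcal/mol above the separated molecules, in electronic energy with zero-point energy at ωB97M-V/def2-TZVP//B3LYP-D3(BJ)/def2-SVP in the gas phase. Enthalpy is the next kind, with a barrier that comes to 4.5 kcal/mol above the separated molecules, in enthalpy at ωB97M-V/def2-TZVP//B3LYP-D3(BJ)/def2-SVP in the gas phase. Free energy comes next, and the step carries a barrier that comes to 17.6 kcal/mol above the separated molecules, in free energy (harmonic, 1 atm) at ωB97M-V/def2-TZVP//B3LYP-D3(BJ)/def2-SVP in the gas phase.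

In the treatment of low modes after Grimme, each vibration's entropy lies between that of a harmonic oscillator and that of a free rotor, the softer the vibration the closer to the rotor, while zero-point energy and enthalpy stay harmonic. With those low modes the step has a barrier that comes to 18.4 kcal/mol above the separated molecules, in free energy (low modes after Grimme, 1 atm) at ωB97M-V/def2-TZVP//B3LYP-D3(BJ)/def2-SVP in the gas phase.

Now I change the standard state. The harmonic treatment now has a barrier that comes to 15.7 kcal/mol above the separated molecules, in free energy (harmonic, 1 M) at ωB97M-V/def2-TZVP//B3LYP-D3(BJ)/def2-SVP in the gas phase. The treatment of low modes now has a barrier that comes to 16.5 kcal/mol above the separated molecules, in free energy (low modes after Grimme, 1 M) at ωB97M-V/def2-TZVP//B3LYP-D3(BJ)/def2-SVP in the gas phase.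

Next I ask about the zero. The two partners can meet in a complex, and that minimum at the reactant end is a starting point of its own. The saddle point is the same one; my zero moves. From the complex I get a barrier that comes to 14.0 kcal/mol above the complex of the two partners, in electronic energy at ωB97M-V/def2-TZVP//B3LYP-D3(BJ)/def2-SVP in the gas phase. In free energy I get a barrier that comes to 14.2 kcal/mol above the complex of the two partners, in free energy (harmonic, 1 M) at ωB97M-V/def2-TZVP//B3LYP-D3(BJ)/def2-SVP in the gas phase.

How far apart do the two zeros lie? Counted from the complex of the two partners the barrier in electronic energy at B3LYP-D3(BJ)/def2-SVP in the gas phase is 14.0 kcal/mol higher than counted from the separated molecules. The depth of the complex is no sharp number here: in a double-zeta basis close partners borrow each other's basis functions, and that lowers both the complex and the transition state by a few kcal/mol against the separated molecules.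

Where does the step lead? The path shows a -39.6 kcal/mol reaction energy between the minima at the two ends of the path, in electronic energy at B3LYP-D3(BJ)/def2-SVP in the gas phase. The path ends with a -41.2 kcal/mol reaction energy between the minima at the two ends of the path, in electronic energy at ωB97M-V/def2-TZVP//B3LYP-D3(BJ)/def2-SVP in the gas phase.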